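You asked me this: how high is the barrier of this step, when one saddle point seems to carry several different numbers?

Let us start with the drawing, `c1cc([C:5]2=[CH:6][C@H:7]3[CH:8]=[CH:10][C@@H:9]2[CH2:1][CH2:2]3)ccn1>>c1cc(-[c:5]2[cH:9][cH:10][cH:8][cH:7][cH:6]2)ccn1.[CH2:1]=[CH2:2]`. C1 and C2 form a two-carbon bridge, and its ends are joined to C9 and C7. C9 sits next to C5 and C10, and C5 bears the pyridine ring. C7 sits next to C6 and C8. On the right of the arrow, C9-C1 and C7-C2 are gone. C1 and C2 have left as ethylene, and the remaining carbons form a benzene ring that holds the pyridine ring on C5.

As drawn, from left to right, this step is a retro-Diels-Alder loss of an alkene from a bicyclooctadiene to an arene.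

The forecaster reasoned from the structures that the step should run downhill on the gain of an aromatic ring. It reasoned that two sigma bonds would be traded for one new pi bond plus that gain, so the release should stay limited. The forecaster argued that stretching two sigma bonds at once should set the height of the barrier, while only part of the aromatic gain should be available at the saddle point.

Before any number, we need one convention: unless something else is named, an energy here is an electronic energy at ωB97M-V/def2-TZVP on geometries from B3LYP-D3(BJ)/def2-SVP in the gas phase and a barrier is counted from the reactant at its lowest located minimum. The calculation arrives at a barrier that comes to 35.8 kcal/mol in electronic energy above the reactant at its lowest located minimum at ωB97M-V/def2-TZVP//B3LYP-D3(BJ)/def2-SVP in the gas phase. The blind forecast of 37.0 kcal/mol for the barrier in electronic energy above the reactant at its lowest located minimum at ωB97M-V/def2-TZVP//B3LYP-D3(BJ)/def2-SVP in the gas phase was 1.2 kcal/mol too high, which counts as a hit.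

Now to your puzzle. Every number below belongs to the same saddle point, and what differs is the kind of energy or the zero. We go through the kinds in turn, starting from that bare electronic energy. Next comes a barrier that comes to 33.0 kcal/mol in electronic energy with zero-point energy above the reactant at its lowest located minimum at ωB97M-V/def2-TZVP//B3LYP-D3(BJ)/def2-SVP in the gas phase.

The enthalpy of activation is the enthalpy of the saddle point minus that of the reactant: the electronic difference plus the zero-point term, the thermal energy of the molecular motions and the pressure-volume term. For this step, that climb appears as a barrier that comes to 33.3 kcal/mol in enthalpy above the reactant at its lowest located minimum at ωB97M-V/def2-TZVP//B3LYP-D3(BJ)/def2-SVP in the gas phase.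

Free energy is the next kind, and here the step shows a barrier that comes to 32.7 kcal/mol in free energy (harmonic, 1 atm) above the reactant at its lowest located minimum at ωB97M-V/def2-TZVP//B3LYP-D3(BJ)/def2-SVP in the gas phase. Treating the low modes differently brings a barrier that comes to 32.7 kcal/mol in free energy (low modes after Grimme, 1 atm) above the reactant at its lowest located minimum at ωB97M-V/def2-TZVP//B3LYP-D3(BJ)/def2-SVP in the gas phase. Changing the standard state as well brings a barrier that comes to 32.7 kcal/mol in free energy (low modes after Grimme, 1 M) above the reactant at its lowest located minimum at ωB97M-V/def2-TZVP//B3LYP-D3(BJ)/def2-SVP in the gas phase.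

The zero can also be chosen. The path has a starting point of its own, and from there the step has a barrier that comes to 35.6 kcal/mol in electronic energy above the minimum at the reactant end of the path at ωB97M-V/def2-TZVP//B3LYP-D3(BJ)/def2-SVP in the gas phase.

Finally, where does the step lead?

The path closes with a reaction energy that comes to -0.9 kcal/mol in electronic energy between the minima at the two ends of the path at ωB97M-V/def2-TZVP//B3LYP-D3(BJ)/def2-SVP in the gas phase.

The geometry method shows a reaction energy that comes to -5.0 kcal/mol in electronic energy between the minima at the two ends of the path at B3LYP-D3(BJ)/def2-SVP in the gas phase.

The free molecules come to a reaction energy that comes to 1.7 kcal/mol in electronic energy between the separate, relaxed molecules of the two sides at ωB97M-V/def2-TZVP//B3LYP-D3(BJ)/def2-SVP in the gas phase.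

The blind forecast of -10.0 kcal/mol for the reaction energy in electronic energy between the separate, relaxed molecules of the two sides at ωB97M-V/def2-TZVP//B3LYP-D3(BJ)/def2-SVP in the gas phase was 11.7 kcal/mol too low.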